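`COC(=O)C[C:5]1=[C:3](C)[CH2:9]O[CH2:4]1>>COC(=O)C[c:5]1[c:3](C)[cH:9]o[cH:4]1.[H][H]`

`COC(=O)c1ccc([C:5]2=[C:3](C)[CH2:9]O[CH2:4]2)cc1>>COC(=O)c1ccc(-[c:5]2[c:3](C)[cH:9]o[cH:4]2)cc1.[H][H]`

Each of the two reactions drawn here, read from left to right, is a loss of dihydrogen from a five-membered ring (a 1,4-elimination across the ring).

Both reactions start from the same five-membered ring, a dihydrofuran made up of the ring oxygen, C4, C5, C3 and C9. The ring oxygen is bonded to C4 and to C9, each of which bears two hydrogens, and C4 and C9 are linked through C5 and C3, which share the ring double bond. C3 carries a methyl group in both members. The bonds that are made and broken are also common to both: H9-C9 breaks, C4-H4 breaks and H9-H4 forms. Within the ring, C3-C5 drops to a single bond, C9-C3 rises to a double bond and C5-C4 rises to a double bond. The one group that is changed sits on C5. In the (methoxycarbonyl)methyl member it is a methylene carbon bearing a methyl ester, with the carbonyl carbon two bonds from C5. In the 4-(methoxycarbonyl)phenyl member it is a benzene ring joined to C5 through one ring carbon, with the methyl ester at the opposite ring position and the carbonyl carbon five bonds from C5. C5 stands next to C4, the carbon that gives up H4, and is itself part of C3-C5 and C5-C4. Each reaction gives dihydrogen and a furan in which C4 and C9 each retain one hydrogen, with the methyl group on C3 and the changed group on C5.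

No structure is optimised anew in the solvent model: the geometries are the gas-phase ones; the two barriers have the same kind of zero: the reactant at its lowest located minimum; electronic energy and the level B3LYP-D3(BJ)/def2-SVP apply to every barrier here; which barrier is the lower is said only for gaps over 1.0 kcal/mol. In the gas phase the calculation gives 52.1 kcal/mol for the (methoxycarbonyl)methyl member and 51.1 kcal/mol for the 4-(methoxycarbonyl)phenyl member: the two lie 1.0 kcal/mol apart, too close to call. The (methoxycarbonyl)methyl member comes to a barrier of 52.4 kcal/mol in a conductor-like polarizable continuum model of acetonitrile, the 4-(methoxycarbonyl)phenyl member to one of 51.3 kcal/mol: the 4-(methoxycarbonyl)phenyl member has the lower barrier, by 1.1 kcal/mol. The barriers move by +0.3 kcal/mol for the (methoxycarbonyl)methyl member and by +0.2 kcal/mol for the 4-(methoxycarbonyl)phenyl member between the gas phase and the conductor-like model of acetonitrile; the 4-(methoxycarbonyl)phenyl member's barrier less the (methoxycarbonyl)methyl member's makes a gap of -1.0 kcal/mol before the change and of -1.1 kcal/mol after, a move of 0.1 kcal/mol. With 247 pairs of 215 reactions of this class counted, by size, the median move is 0.5 kcal/mol for a barrier and 0.1 kcal/mol for a gap, and eight gaps of ten move by 0.3 kcal/mol or less; 74 of the pairs have a gap that is called in the gas phase: in the conductor-like model of acetonitrile the order is kept in 66 of these, turned round in none and too close to call in 8; this pair is among those counted. With a further pair of the class in view, take the gap in the gas phase as the estimate of the gap in the conductor-like model of acetonitrile, usually to within 0.3 kcal/mol; a barrier by itself moves by 0.5 kcal/mol in the median, at least twice as far as a gap (0.1 kcal/mol); the 0.3 kcal/mol comes from the spread of the gaps' moves and says nothing of the error of the continuum model. Worked on this pair: a move of 0.1 kcal/mol, within the allowance of 0.3 kcal/mol; and an order that cannot be called in the gas phase is called in the conductor-like model of acetonitrile: the lower barrier is the 4-(methoxycarbonyl)phenyl member's.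

How often such an estimate holds was counted on some computed cases of the class; for further cases it may hold less often.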